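`[H]/[C-:4]=[NH+:2]/[C:9](=O)CC(=O)NC`

Between C4, N2 and C9 lie the bonds to be made and broken in `[H]/[C-:4]=[NH+:2]/[C:9](=O)CC(=O)NC>>[H]/[N:2]=[CH:4]/[C:9](=O)CC(=O)NC`. A class here gathers steps in which the same bonds change; in this step a carbon-carbon bond forms and a carbon-nitrogen bond breaks; its fellow members are steps that start from one molecule, from a public data set, recomputed here. Of a structure only the changing bonds, and which of them have an atom in common, decide on membership; 10 non-hydrogen atoms is the largest member's size. The reactant is one open-chain molecule carrying two opposite formal charges on neighbouring atoms. C4 bears the negative charge and a single hydrogen, and it is double-bonded to N2. N2 bears the positive charge and a hydrogen of its own, and its remaining neighbour is C9. C9 is a carbonyl carbon: it carries its oxygen and a methylene group, and that methylene group connects it to an amide carbonyl whose nitrogen bears one hydrogen and a methyl group. C9-N2 breaks and C9-C4 forms, which transfers the carbonyl carbon C9 from N2 to the adjacent atom C4. At the saddle point the reacting atoms C9, C4 and N2 form a ring of three atoms. New in the product is the C9-C4 bond: C4 now bears C9 and its hydrogen, N2 bears C4 and its hydrogen, and both formal charges are gone, leaving a neutral imine attached to a ketone carbonyl. On geometries from B3LYP-D3(BJ)/def2-SVP throughout: electronic energies in the gas phase, with barriers from the minimum at the reactant end of the path. Between B3LYP-D3(BJ)/def2-SVP and ωB97M-V/def2-TZVP this step's barrier moves by +0.5 kcal/mol: from 27.2 kcal/mol to 27.7 kcal/mol. Eight of ten of the 155 steps of its class computed alike show a move between -5.1 kcal/mol and +6.3 kcal/mol, with a median of +0.3 kcal/mol: this step lies inside that span. In the median the class hardly moves, by +0.3 kcal/mol: what matters is the allowance; what carries over to a next step computed alike is the barrier at B3LYP-D3(BJ)/def2-SVP plus the class's median, with an allowance of 6.0 kcal/mol, as an estimate of the barrier at ωB97M-V/def2-TZVP: in the class itself that held for eight of ten or more of the steps. This step's own barriers, 27.2 kcal/mol at B3LYP-D3(BJ)/def2-SVP and 27.7 kcal/mol at ωB97M-V/def2-TZVP, differ by 0.5 kcal/mol; the sum with the median, 27.5 kcal/mol, is 0.2 kcal/mol off, within the allowance. This step belongs to the 155 steps counted.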